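Reading the drawn structures before anything else. In `CC(=O)OC[S:4][OH:9]`, S4 carries two groups: the hydroxyl oxygen O9, with H9 on it, and a methylene. That methylene is tied through an oxygen to the ester group, which shows no change anywhere in the drawing. In `C[C:8]#[CH:7]`, the triple bond joins C7 and C8. C7 is the terminal carbon and keeps its own hydrogen; C8 carries the methyl group and no hydrogen. The two ends of the triple bond differ, and the drawing sends S4 to the terminal end and H9 to the end with the methyl group.

The step as drawn: `C[C:8]#[CH:7].CC(=O)OC[S:4][OH:9]>>CC(=O)OC[S@@:4](/[CH:7]=[CH:8]/C)=[O:9]`.

Across the arrow, C8-H9 and C7-S4 form and O9-H9 breaks. H9 leaves O9 for C8. S4 ends up with two carbons on it, the methylene and C7, and O9 stays on S4 as the sulfoxide oxygen. C8-C7 goes from triple to double and S4-O9 from single to double as drawn. As drawn, from left to right, this step is a syn addition of a sulfenic acid to an alkyne over five centres, giving the vinyl sulfoxide.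

Still open: the height of the climb, the place of the transition state, and how the three bonds move against one another. Conventions for these notes: what follows is electronic energy at B3LYP-D3(BJ)/def2-SVP in the gas phase, with each barrier counted from the complex of the two partners, wherever nothing else is named. The bond orders are of Wiberg's kind, in the IAO basis.

The atoms to watch on the path are H9, with its old partner O9 and its new partner C8, and the pair S4 and C7. The point at 25% of the stretch of the path in which the bonds change has an electronic energy at B3LYP-D3(BJ)/def2-SVP in the gas phase of 19.0 kcal/mol above the complex of the two partners, with 1.70 Å for C8-H9 (bond order 0.14), 2.50 Å for C7-S4 (0.19), 1.02 Å for O9-H9 (0.71).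

Where does the transition state lie? The transition state lies at 40% of the stretch of the path in which the bonds change. The calculation puts the climb to it at a barrier of 23.8 kcal/mol above the complex of the two partners, in electronic energy at B3LYP-D3(BJ)/def2-SVP in the gas phase. The same saddle point comes out with a barrier of 28.0 kcal/mol above the complex of the two partners, in electronic energy at ωB97M-V/def2-TZVP//B3LYP-D3(BJ)/def2-SVP in the gas phase.

How far have the three bonds moved at that saddle point? At the transition state the three forming and breaking bonds stand, on average, at 42% of their change in bond order; under 40% counts as early and over 60% as late, so it is central; the per cent of the stretch measures something else, the place on the way.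

Do O9-H9 and C8-H9 change together or one after the other? Along the path O9-H9 and C8-H9 change together. And where does C7-S4 reach the middle of its change? C7-S4 reaches half of its change at 43% of the stretch of the path in which the bonds change. Along the path the bonds change in one stage.

Past the saddle point, the bonds to check are O9-H9, on its way to breaking, and C7-S4. The point at 76% of the stretch of the path in which the bonds change has an electronic energy at B3LYP-D3(BJ)/def2-SVP in the gas phase of 4.7 kcal/mol above the complex of the two partners, with 1.11 Å for C8-H9 (bond order 0.82), 2.06 Å for C7-S4 (0.75), 1.74 Å for O9-H9 (0.09). The point at 76% of that stretch is not the path's end: its energy stands 16.8 kcal/mol above the minimum at the product end of the path. The calculation gives a -12.1 kcal/mol reaction energy between the minima at the two ends of the path, in electronic energy at B3LYP-D3(BJ)/def2-SVP in the gas phase.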